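Look at what sits on the reacting atoms in `CN(C)[CH2:5][CH2:6][Se@@:2](C)=[O:7]>>CN(C)[CH:5]=[CH2:6].C[Se:2][OH:7]`. C5 carries the dimethylamino group and the hydrogen H5. Its neighbour C6 is a methylene carbon bound to selenium, Se2, and Se2 in turn carries a methyl group and the oxygen O7. You have nitrogen on one carbon and selenium on the next. As drawn, from left to right, this step is a selenoxide syn elimination. Which bonds have to change? You can read that off the two sides: H5-O7 forms, H5-C5 breaks, C6-Se2 breaks, Se2-O7 drops to a single bond, and C5-C6 rises to a double bond. The left side is one molecule and the right side holds two, `C=CN(C)C` and `C[Se]O`.

What would you expect with no calculation at hand? The forecaster reasoned that the oxygen on selenium would be basic. It thought the carbon-selenium bond would be long and weak. The forecaster concluded that the step should therefore go easily. The forecaster argued that the nitrogen lone pair should push electron density into the developing double bond. That conjugation should stabilize the transition state and the product alike. The forecaster expected this to trim the barrier further. The forecaster reasoned that losing a weak bond and gaining a strong oxygen-hydrogen bond should leave the products clearly below the reactant.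

How high is the climb, then? Barriers are counted from the reactant at its lowest located minimum; unless something else is named they are given in electronic energy, in the gas phase, at ωB97M-V/def2-TZVP//B3LYP-D3(BJ)/def2-SVP. Here the calculation arrives at a 30.8 kcal/mol barrier in electronic energy above the reactant at its lowest located minimum at ωB97M-V/def2-TZVP//B3LYP-D3(BJ)/def2-SVP in the gas phase. The blind forecast of 17.0 kcal/mol for the barrier in electronic energy above the reactant at its lowest located minimum at ωB97M-V/def2-TZVP//B3LYP-D3(BJ)/def2-SVP in the gas phase lies 13.8 kcal/mol under the calculated value.

What happens if you keep the structures and change only the method? On the geometries optimised at B3LYP-D3(BJ)/def2-SVP, the saddle point's and those of the minima on both sides, the barrier in electronic energy above the reactant at its lowest located minimum in the gas phase comes to 22.6 kcal/mol at B3LYP-D3(BJ)/def2-SVP, 24.5 kcal/mol at B3LYP-D3(BJ)/6-31G(d), 29.0 kcal/mol at M06-2X/6-31G(d), 30.5 kcal/mol at ωB97X-D/def2-TZVP and 30.8 kcal/mol at ωB97M-V/def2-TZVP. Now compare the entries with the level that supplied the geometries, one pair at a time. In electronic energy in the gas phase, the change from B3LYP-D3(BJ)/def2-SVP to B3LYP-D3(BJ)/6-31G(d)//B3LYP-D3(BJ)/def2-SVP raises the barrier, counted from the reactant at its lowest located minimum, by 1.9 kcal/mol. Next, in electronic energy in the gas phase, the change from B3LYP-D3(BJ)/def2-SVP to M06-2X/6-31G(d)//B3LYP-D3(BJ)/def2-SVP raises the barrier, counted from the reactant at its lowest located minimum, by 6.4 kcal/mol. Then, in electronic energy in the gas phase, the change from B3LYP-D3(BJ)/def2-SVP to ωB97X-D/def2-TZVP//B3LYP-D3(BJ)/def2-SVP raises the barrier, counted from the reactant at its lowest located minimum, by 7.9 kcal/mol.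

Where does the step lead? Three reaction energies remain, and you should take them one at a time. The calculation finds a reaction energy in electronic energy between the minima at the two ends of the path at ωB97M-V/def2-TZVP//B3LYP-D3(BJ)/def2-SVP in the gas phase that comes to -13.3 kcal/mol. The path also has a reaction energy in electronic energy between the minima at the two ends of the path at B3LYP-D3(BJ)/def2-SVP in the gas phase that comes to -17.3 kcal/mol. The step has a reaction energy in electronic energy between the separate, relaxed molecules of the two sides at ωB97M-V/def2-TZVP//B3LYP-D3(BJ)/def2-SVP in the gas phase that comes to -2.6 kcal/mol. The blind forecast of -9.0 kcal/mol for the reaction energy in electronic energy between the separate, relaxed molecules of the two sides at ωB97M-V/def2-TZVP//B3LYP-D3(BJ)/def2-SVP in the gas phase lies 6.4 kcal/mol under the calculated value.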